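`CC(=O)[C@H:3]([CH2:5]C(F)(F)F)[O:2][CH:7]=[O:8]>>CC(=O)/[CH:3]=[CH:5]/C(F)(F)F.[O:2]=[CH:7][OH:8]`

`CC(=O)[C@H:3]([CH2:5]c1ccccc1)[O:2][CH:7]=[O:8]>>CC(=O)/[CH:3]=[CH:5]/c1ccccc1.[O:2]=[CH:7][OH:8]`

Each of the two reactions drawn here, read from left to right, is an ester pyrolysis (syn elimination of an acid from a carboxylic or carbonic ester).

One group separates the two reactions: the trifluoromethyl member has a trifluoromethyl group on C5, and the phenyl member has a phenyl group there. Everything else is common to both. Each reactant is a ketone whose acetyl group stands on C3. C3 also carries a hydrogen and O2, the ester oxygen of a formate, in which O2 is bonded to C7 and C7 bears the carbonyl oxygen O8. C5 is a carbon with two hydrogens, one of them H5, and it is bonded to C3. In both members H5-O8 forms, H5-C5 breaks and C3-O2 breaks. C5-C3 rises to a double bond, O2-C7 rises to a double bond, and C7-O8 drops to a single bond. The reacting atoms C3, O2, C7, O8, H5 and C5 form a ring of six atoms at the transition state. The changed group sits directly on a reacting atom: C5 is the carbon that gives up H5. The products are formic acid, with the former H5 on O8, and an unsaturated ketone with the acetyl group on C3 and the changed group on C5, on opposite sides of the new double bond.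

For either member a barrier is the height above the reactant at its lowest located minimum; no structure is optimised anew in the solvent model: the geometries are the gas-phase ones; the kind of energy and the level stay the same throughout: electronic energy, at B3LYP-D3(BJ)/def2-SVP; no lower barrier is named where the two lie within 1.0 kcal/mol.

In the gas phase one finds a barrier of 46.8 kcal/mol for the trifluoromethyl member and of 45.3 kcal/mol for the phenyl member; the gap is 1.5 kcal/mol, and the lower barrier is the phenyl member's.

The barriers in a conductor-like polarizable continuum model of acetonitrile are 47.3 kcal/mol for the trifluoromethyl member and 45.0 kcal/mol for the phenyl member; the gap is 2.3 kcal/mol, and the lower barrier is the phenyl member's.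

Between the gas phase and the conductor-like model of acetonitrile the two barriers move by +0.5 kcal/mol (the trifluoromethyl member) and -0.3 kcal/mol (the phenyl member); the phenyl member's barrier less the trifluoromethyl member's makes a gap of -1.5 kcal/mol before the change and of -2.3 kcal/mol after, a move of 0.8 kcal/mol.

Taking the counted pairs of the class together, 195 pairs of 216 reactions, the sizes of the moves have these medians: 0.6 kcal/mol for a barrier, 0.6 kcal/mol for a gap; for eight of ten gaps the move is 1.4 kcal/mol or less; where the gap is called in the gas phase, in 136 pairs, the order holds in the conductor-like model of acetonitrile in 129, turns in none and is too close to call in 7; the count takes in this pair too.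

Turning to a further pair of the class, take the gap in the gas phase as the estimate of the gap in the conductor-like model of acetonitrile, usually to within 1.4 kcal/mol; a single barrier moves no further here than a gap: 0.6 kcal/mol in the median against 0.6 kcal/mol; how true the continuum model is lies outside these numbers.

For this pair the gap's move is 0.8 kcal/mol: within the 1.4 kcal/mol that covers eight cases of ten; the order of the two holds, with the phenyl member the lower in the gas phase as in the conductor-like model of acetonitrile.

How often such an estimate holds was counted on some computed cases of the class; for further cases it may hold less often.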